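`C[C:6]1=[CH:9]C[CH:1]=[CH:7]1.FC(F)(F)[CH:2]=[O:3]>>C[C:6]1=[CH:7][C@H:1]2C[C@@H:9]1[O:3][C@@H:2]2C(F)(F)F`

`Cl[C:6]1=[CH:9]C[CH:1]=[CH:7]1.FC(F)(F)[CH:2]=[O:3]>>FC(F)(F)[C@H:2]1[C@H:1]2C[C@H:9]([C:6](Cl)=[CH:7]2)[O:3]1`

The two reactions shown share their class: either one, taken from left to right as drawn, is a hetero-Diels-Alder reaction of a diene with a heterodienophile.

The methyl member and the chloro member share one partner on the left-hand side: trifluoroacetaldehyde, with a C2-O3 double bond and a trifluoromethyl group on C2. The other partner, in both, is a five-membered carbon ring with double bonds at C6-C9 and C1-C7 and a methylene carbon linking C9 to C1. The right-hand side of each reaction is a single bridged bicyclic molecule that contains all the atoms of the two partners. It has two bonds that the left-hand side lacks: C1-C2 and C9-O3. The aldehyde's carbon now sits on C1 and its oxygen on C9. No link between two atoms is gone altogether. C2-O3 drops to a single bond, as do C1-C7 and C6-C9, and C7-C6 rises to a double bond. The one group changed from member to member sits on C6: a methyl group in the methyl member, a chlorine atom in the chloro member. Its place is C6 on both sides of each reaction. C6 is itself an atom whose bonds change, and it is directly bonded to C9, the ring atom that takes up O3.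

Lower means further towards the negative; at 1.0 kcal/mol or less apart, two reaction energies are too close to call; what is compared throughout is the electronic reaction energy in the gas phase; at neither level is a structure relaxed again: reactants and products stand as optimised at B3LYP-D3(BJ)/def2-SVP; one definition serves both members: right-hand side less left-hand side, taken between the separate, relaxed molecules of the two sides.

The methyl member has a reaction energy of -14.0 kcal/mol at B3LYP/def2-SVP, the chloro member one of -12.6 kcal/mol: a difference of 1.4 kcal/mol, and the methyl member lies lower.

At B3LYP-D3(BJ)/def2-SVP the reaction energy of the methyl member is -20.5 kcal/mol and that of the chloro member -19.1 kcal/mol; the difference comes to 1.4 kcal/mol, and the lower value belongs to the methyl member.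

On paper, the chloro member's reaction forwards and the methyl member's backwards add up to an exchange, whose energy is the chloro member's reaction energy less the methyl member's.

On going from B3LYP/def2-SVP to B3LYP-D3(BJ)/def2-SVP the reaction energy of the methyl member shifts by -6.5 kcal/mol, the one of the chloro member by -6.5 kcal/mol: the difference stays at +1.4 kcal/mol, the same to the tenth.

The count for this class covers 1,499 pairs built from 1,358 reactions: the median sizes are 6.8 kcal/mol for the shift of a reaction energy and 0.4 kcal/mol for the change of a difference; in eight pairs out of ten the change stays at 1.3 kcal/mol or less; of 1,148 pairs with a lower member at B3LYP/def2-SVP, that member is still the lower at B3LYP-D3(BJ)/def2-SVP in 1,013, the other one in 6, and the call is too close in 129; this pair is one of the pairs counted for the class.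

For one more pair from the class, carry the difference at B3LYP/def2-SVP over unchanged; eight times out of ten the difference at B3LYP-D3(BJ)/def2-SVP lies within 1.3 kcal/mol of that; in 1,013 of the 1,148 ranked pairs the lower member stays the same; one reaction energy alone shifts by 6.8 kcal/mol in the median, at least double the 0.4 kcal/mol of a difference; what is measured is the change of level, not the error of either level.

In this pair the difference is the same to the tenth at both settings, within the rule's 1.3 kcal/mol; the methyl member stays the lower member, at B3LYP/def2-SVP and at B3LYP-D3(BJ)/def2-SVP.

How often such an estimate holds was counted on some computed cases of the class; for further cases it may hold less often.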